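The opening thought on seeing `O=[N+]([O-])[C:1]1=[CH:9]CCC1.C[C:3](=[O:4])[O:8][OH:7]>>O=[N+]([O-])[C@:1]12CCC[C@H:9]1[O:7]2.C[C:3]([OH:4])=[O:8]` goes to the nitro group, which stands on C1. As drawn, from left to right, this step is an epoxidation of an alkene by a peracid (the Prilezhaev reaction). Partner A is `O=[N+]([O-])[C:1]1=[CH:9]CCC1`, which bears C1 and C9, and partner B is `C[C:3](=[O:4])[O:8][OH:7]`, which bears C3, O4, H7, O7 and O8. Partner A is a five-membered ring. Its double bond joins C1 to C9, C1 carries the nitro group and C9 carries one hydrogen. In partner B, C3 bears the methyl group, a double bond to O4 and a single bond to O8; O8 is bonded to O7 and O7 to H7. As drawn, C1-O7 and C9-O7 form and O7-O8 breaks. H7 passes to O4: O7-H7 breaks and H7-O4 forms. C1-C9 drops to a single bond, C3-O4 drops to a single bond and O8-C3 rises to a double bond.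

The forecaster reasoned that O7 would be transferred as an electrophilic oxygen. The forecaster argued that the double bond would have to act as the nucleophile. The forecaster expected the nitro group to withdraw electron density strongly from it, both inductively and by conjugation. Such a double bond should be a poor nucleophile. The barrier from the complex of the two partners should therefore stand above that of the same ring without the nitro group. The forecaster mistook C1 for the electron-poorer end of the double bond, which in a nitroalkene is the carbon β to the nitro group, here C9. From that premise it reasoned that O7 would approach C1 reluctantly. C1-O7 should therefore be the longer of the two forming carbon-oxygen bonds. O7-O8 should be considerably stretched at the transition state and should still be unbroken. The forecaster reasoned that the poor nucleophile would need more advanced oxygen transfer to make cleavage of O7-O8 favourable. That demand should shift the transition state toward the product. The forecaster expected the carbon-oxygen bonds to stay short of their final lengths and H7 to stay mostly on O7. The forecaster concluded that the transition state would be central.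

The calculation locates the saddle point of this step, with a single imaginary frequency of 473i cm-1. Followed in both directions from there, the path has a single stage. Now the energies: unless the sentence names something else, read every energy as free energy (harmonic, 1 M) at ωB97M-V/def2-TZVP on geometries from B3LYP-D3(BJ)/def2-SVP in the gas phase and every barrier as measured from the complex of the two partners. A first figure for the climb is a barrier of 13.9 kcal/mol in electronic energy above the separated molecules at B3LYP-D3(BJ)/def2-SVP in the gas phase. The second figure for the climb is a barrier of 31.5 kcal/mol in free energy (harmonic, 1 M) above the complex of the two partners at ωB97M-V/def2-TZVP//B3LYP-D3(BJ)/def2-SVP in the gas phase. The blind forecast of 26.0 kcal/mol for the barrier in free energy (harmonic, 1 M) above the complex of the two partners at ωB97M-V/def2-TZVP//B3LYP-D3(BJ)/def2-SVP in the gas phase turned out 5.5 kcal/mol too low.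

The cost of deforming each partner into its saddle-point shape comes next. The electronic distortion energy of partner A at B3LYP-D3(BJ)/def2-SVP in the gas phase, 2.4 kcal/mol, is smaller than that of partner B, 28.4 kcal/mol. Against this stands an electronic interaction energy of -17.0 kcal/mol between the two distorted partners at the transition state at B3LYP-D3(BJ)/def2-SVP in the gas phase. Among the frontier orbitals, the gap from the HOMO of partner A to the LUMO of partner B at B3LYP-D3(BJ)/def2-SVP, 7.3 eV, is larger than the gap from the HOMO of partner B to the LUMO of partner A at B3LYP-D3(BJ)/def2-SVP, 5.4 eV. For the whole step the calculation arrives at a reaction energy that comes to -52.2 kcal/mol in free energy (harmonic, 1 M) between the minima at the two ends of the path at ωB97M-V/def2-TZVP//B3LYP-D3(BJ)/def2-SVP in the gas phase.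

Attention now moves to the bonds themselves, beginning with the forming bond on the nitro-bearing carbon. The optimised structure has C1-O7 measuring 2.14 Å at the transition state. The forecast of 2.15 Å for C1-O7 turned out 0.01 Å too long, which counts as a hit. The other carbon enters through a comparison: C9-O7 at the transition state, 1.92 Å, is shorter than C1-O7, 2.14 Å. The two bonds end at C1-O7 measuring 1.40 Å at the product end of the path and C9-O7 measuring 1.45 Å. For the peroxide link, the path begins with O7-O8 measuring 1.43 Å at the reactant end of the path and reaches O7-O8 measuring 1.85 Å at the transition state. The forecast of 1.85 Å for O7-O8 turned out exactly right, which counts as a hit. At H7 the path goes from O7-H7 measuring 0.99 Å at the reactant end of the path to O7-H7 measuring 1.02 Å at the transition state. H7-O4 at the transition state, 1.58 Å, is longer than O7-H7, 1.02 Å.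

How far each bond has come is the remaining question, and bond orders are Wiberg bond orders in the IAO basis, at B3LYP-D3(BJ)/def2-SVP. The bond order of C9-O7 at the transition state, 0.39, is larger than that of C1-O7, 0.27. The bond order of O7-H7 at the transition state, 0.69, is larger than that of O7-O8, 0.50. The bonds that change their drawn order show C1-C9 with a bond order of 1.38 at the transition state, C3-O4 with a bond order of 1.56 and O8-C3 with a bond order of 1.33. The imaginary mode adds its own weights. Of the stretching of the several forming and breaking bonds in the imaginary mode, C9-O7 makes up 38%, and of the stretching of the several forming and breaking bonds in the imaginary mode, O7-O8 makes up 32%. Along the path O7-O8 changes before O7-H7. Along the path H7-O4 and O7-H7 change together. Expressed as progress, O7-O8 stands at 49% of its change in bond order at the transition state, and C9-O7 stands at 44% of its change in bond order. C1-O7 stands at 29% of its change in bond order, and H7-O4 stands at 22% of its change in bond order. O7-H7 stands at 10% of its change in bond order. The several forming and breaking bonds have made 31% of their change in bond order on average. The blind forecast that the transition state would be central does not hold: the saddle point is early.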